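In `[CH2:6]=[C:9]1C(c2c(cccc2)O[C@]1(c1ccccc1)c1sccc1)=O.[C:4](C)(C)C>>[C:4](C)(C)([CH2:6][C:9]1[C@](Oc2c(C1=O)cccc2)(c1sccc1)c1ccccc1)C`, how close does C4 stand to C6 at the transition state, and how high is the barrier to the one new bond?

The change drawn is an addition of a carbon radical to the methylene carbon of an alkene that bears a carbonyl group.

The substrate carries an exocyclic double bond, C6-C9. C6 is a methylene carbon with two hydrogens and no other substituent. C9 is a ring carbon, bonded on one side to the carbonyl carbon and on the other to a quaternary carbon that bears a phenyl group, a thienyl group and the ring oxygen. The ring that holds the carbonyl group has six members and is fused to a benzene ring. The tert-butyl radical has its unpaired electron on C4, which carries three methyl groups.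

Comparing the two sides of the drawing, C6-C4 forms and no bond breaks. C6-C9 drops to a single bond. In the product, C9 carries the unpaired electron next to the carbonyl carbon, and C6 is a methylene link between C9 and C4.

How long is the forming bond at the transition state, and how far has the double bond stretched there? In the reactant, the alkene unit shows a C6-C9 separation of 1.33 Å in the path's first minimum. The transition state has C6-C4 measuring 2.40 Å in the transition structure, with C6-C9 of length 1.35 Å at the saddle point. The product has C6-C4 of length 1.57 Å in the path's last minimum and a C6-C9 distance of 1.49 Å at the product end of the path.

What does this transition state cost, and where does the step finish? For the energies, the measure is gas-phase free energy (Grimme's treatment of low modes, 1 atm and 298 K), from the complex of the two partners. The structures and energies stem from OrbMol v2, which is a neural network potential. The computation finds a barrier of 3.7 kcal/mol. For the whole step there is a reaction energy of -19.8 kcal/mol, from start to end of the path. The barrier is counted from a single conformer and arrangement of the partners, and a lower one may exist. The potential was fitted to ωB97M-V/def2-TZVPD.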